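`Br[C:4]#[N+:9][O-:5].CCN(C)[C:3]#[N:7]`

Bromine is bonded directly to C4, one of the reacting carbons, and an amino nitrogen bearing an ethyl and a methyl group is bonded directly to C3, the other reacting carbon: `Br[C:4]#[N+:9][O-:5].CCN(C)[C:3]#[N:7]>>CCN(C)[c:3]1[o:5][n:9][c:4](Br)[n:7]1`. The step drawn here, read from left to right, is a 1,3-dipolar cycloaddition of a nitrile oxide to a nitrile.

The nitrile oxide, `[O-:5][N+:9]#[C:4]Br`, has C4 triple-bonded to N9 and O5 singly bonded to N9. N9 carries the formal positive charge and O5 the formal negative charge. C4 and O5 are the two ends of this three-atom unit, and bromine is the only substituent on it. The nitrile, `CCN(C)[C:3]#[N:7]`, is a cyanamide. Its C3 is triple-bonded to N7 and singly bonded to the amino nitrogen, and its N7 is terminal, bonded to C3 alone. Each reactant thus brings one triple bond to the step.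

Two bonds form. C4-N7 joins the carbon end of the nitrile oxide to the terminal nitrogen of the cyanamide, and O5-C3 joins the oxygen end to the carbon that holds the amino group. C4-N9 drops to a double bond in the drawn product, and N7-C3 drops to a double bond as well. The bromine and the amino group stand outside the list of changing bonds. At the saddle point, the reacting atoms C3, N7, C4, N9 and O5 form a ring of five atoms.

The product, `CCN(C)[c:3]1[n:7][c:4](Br)[n:9][o:5]1`, is an oxadiazole with a new ring of five atoms, and it carries no formal charges. C4 now bears the bromine between N9 and N7, and C3 bears the amino group between N7 and O5.

B3LYP-D3(BJ)/def2-SVP, gas phase, for energies, geometries and harmonic frequencies alike; in this class two molecules meet at the saddle point, and both barriers count from the separated molecules. Vibrations keep half a quantum each even at absolute zero: the zero-point energy; its change on the way to the saddle point goes into the barrier. This reaction's barrier: 7.0 kcal/mol in electronic energy, 7.5 kcal/mol with zero-point energy; the correction is +0.5 kcal/mol. In the 56 reactions counted for this class the median correction is +0.7 kcal/mol, four in five from +0.4 kcal/mol to +1.2 kcal/mol. Among these reactions a correction of +0.7 kcal/mol brought the electronic barrier to the one with zero-point energy, within a margin of 0.5 kcal/mol, in at least four cases in five. Here: 7.7 kcal/mol by the sum, 7.5 kcal/mol by the calculation: 0.2 kcal/mol apart, inside the margin.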